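`[C-:9]#[O+:6].N/C=[CH:1]/[NH:5]O`

The question is which bonds change when carbon monoxide reacts with a substituted alkene, and what the barrier of that step says for a next step of its class. At C1 of the alkene `N/C=[CH:1]/[NH:5]O` sit one hydrogen and N5, which carries its own hydrogen and a hydroxyl group; the other alkene carbon bears an amino group and one hydrogen. The second molecule, `[C-:9]#[O+:6]`, is carbon monoxide, with C9 formally negative and O6 formally positive across their triple bond. The reaction as drawn is `[C-:9]#[O+:6].N/C=[CH:1]/[NH:5]O>>N/C=[CH:1]/[C:9](=[O:6])[NH:5]O`. This step is classed by the bonds that change in it: a carbon-carbon bond forms, a carbon-nitrogen bond forms, a carbon-nitrogen bond breaks and a carbon-oxygen triple bond becomes a double bond; the other members are steps that start from two molecules, taken from a public data set and computed anew, that share this pattern. The class takes in which changing bonds share an atom and leaves out all else in a structure; in size the members go up to 10 non-hydrogen atoms. Two molecules give one product, with no atom lost. C9 takes up both new bonds: C9-C1 forms and N5-C9 forms. N5-C1 breaks, which takes the nitrogen off the alkene carbon C1. C9-O6 drops to a double bond. At the saddle point C1, N5 and C9 form a ring of three atoms, and O6 lies outside it. New in the product `N/C=[CH:1]/[C:9](=[O:6])[NH:5]O` is a carbonyl group, C9 with O6, placed between C1 and N5: C1 now bears C9 in place of N5, N5 now bears C9 in place of C1, and the formal charges on C9 and O6 are gone. Both barriers are electronic energies in the gas phase, counted from the separated molecules, on geometries from B3LYP-D3(BJ)/def2-SVP. The barrier of this step: 63.5 kcal/mol at B3LYP-D3(BJ)/def2-SVP; 76.0 kcal/mol at ωB97M-V/def2-TZVP; the move, +12.5 kcal/mol. That move has a median of +8.7 kcal/mol in its class (68 steps computed alike) and runs from +6.4 kcal/mol to +11.5 kcal/mol in eight of ten: this step lies over the upper end of that span. For a next step computed alike expect the barrier at ωB97M-V/def2-TZVP within 2.8 kcal/mol of its barrier at B3LYP-D3(BJ)/def2-SVP plus the class's median: of the steps counted, eight of ten or more bear that out. Taken as it is, this step's barrier at B3LYP-D3(BJ)/def2-SVP misses the one at ωB97M-V/def2-TZVP by 12.5 kcal/mol; with the median added it reads 72.2 kcal/mol and misses by 3.8 kcal/mol: outside the allowance. This step is itself among the 68 steps counted.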